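In `[Cl:7][C:3][Cl:6].O=C1CCC[CH:9]=[C:5]1Cl>>O=C1CCC[C@@H:9]2[C@@:3]([Cl:7])([Cl:6])[C@:5]12Cl`, two bonds have to be made, C3-C9 and C3-C5, and none has to break, while C9-C5 drops to a single bond. The step drawn here, read from left to right, is an addition of a singlet carbene to an alkene (cyclopropanation). Here, partner A is `[Cl:7][C:3][Cl:6]`, which bears C3, Cl6 and Cl7, and partner B is `O=C1CCC[CH:9]=[C:5]1Cl`, which bears C5 and C9.

Both new bonds end on C3, so this one atom has to bind two carbons. It carries nothing but Cl6 and Cl7. The ring of partner B has six members. C5 carries a chlorine and stands next to the carbonyl carbon, whereas C9 carries a hydrogen and a methylene group of the ring. No atom leaves: the product holds every atom of the two partners, now with a new three-membered ring. The two alkene carbons differ in their substituents. Does C3 reach both of them alike at the saddle point, how far has each new bond come there, and what is left of the alkene bond?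

By bond order is meant the Wiberg bond order in the IAO basis, by charge the IAO charge, at B3LYP-D3(BJ)/def2-SVP. The optimised saddle point has 2.27 Å for C3-C9 and 2.77 Å for C3-C5 at the transition state, and the product end has a C3-C9 distance of 1.50 Å at the product end of the path and a C3-C5 distance of 1.52 Å. For the new bonds, the saddle point carries a C3-C9 bond order of 0.26 at the transition state and a C3-C5 bond order of 0.16. The alkene bond stands at a C9-C5 bond order of 1.55. Where between reactants and product does this point lie? The two forming bonds have made 19% of their change in bond order on average, and this is an early transition state.

Does the electron flow run from partner B to partner A, or the other way? The gap from the HOMO of partner A to the LUMO of partner B at B3LYP-D3(BJ)/def2-SVP, 5.3 eV, is larger than the gap from the HOMO of partner B to the LUMO of partner A at B3LYP-D3(BJ)/def2-SVP, 3.6 eV. In the calculation, partner B has given up 0.10 e of charge at the transition state, and partner A has taken up 0.10 e of charge at the transition state.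

What does it cost to bend each partner into shape? For the energies of this step, energies are given in electronic energy at ωB97M-V/def2-TZVP//B3LYP-D3(BJ)/def2-SVP in the gas phase and a barrier is counted from the separated molecules, unless something else is named. The electronic distortion energy of partner A at B3LYP-D3(BJ)/def2-SVP in the gas phase, 0.2 kcal/mol, is smaller than that of partner B, 2.2 kcal/mol. The two bent partners then meet with an electronic interaction energy of -9.8 kcal/mol between the two distorted partners at the transition state at B3LYP-D3(BJ)/def2-SVP in the gas phase.

How high is the barrier, and from which point is it counted? The calculation gives a barrier of -0.6 kcal/mol at ωB97M-V/def2-TZVP//B3LYP-D3(BJ)/def2-SVP in the gas phase, in electronic energy, above the separated molecules, beside a barrier of 4.7 kcal/mol at ωB97M-V/def2-TZVP//B3LYP-D3(BJ)/def2-SVP in the gas phase, in electronic energy, above the complex of the two partners. The separated molecules first bind to a complex that lies 5.3 kcal/mol below them; the saddle point lies above that complex and below the separated molecules: hence the minus sign. The step ends with a -59.2 kcal/mol reaction energy at ωB97M-V/def2-TZVP//B3LYP-D3(BJ)/def2-SVP in the gas phase, in electronic energy, between the separate, relaxed molecules of the two sides.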